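What could be seen before any number existed? The forecaster had the reactant `CN(C)[C:1]([O:2][C@@H:6](OC(F)(F)F)[CH:5]=[CH2:7])=[CH2:9]`, the product `CN(C)[C:1](=[O:2])[CH2:9][CH2:7]/[CH:5]=[CH:6]/OC(F)(F)F`, the bonds that change, and the level and medium at which the answer was wanted. It had no length, no energy and no bond order of the saddle point.

What do the drawings say by themselves? C9 and C1 are joined by a double bond, and C1 also bears the dimethylamino group and O2. O2 is linked to C6, which carries the trifluoromethoxy group and the vinyl unit of C5 and C7. On the way to the product C9-C7 forms and O2-C6 breaks. C1-O2 rises to a double bond, and so does C6-C5. C9-C1 drops to a single bond, and C5-C7 does likewise. The product is an amide with an enol ether at the other end of its chain.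

How did the forecaster reach its barrier? The forecaster reasoned that the dimethylamino group would push electron density toward C9 and would support the carbonyl group as it develops. It expected this push to bring the barrier below that of an unsubstituted allyl vinyl ether.

What did it think of the two partial bonds? The forecaster argued that the oxygen of the trifluoromethoxy group could steady a partial positive charge on C6. It expected the break at O2-C6 to be advanced and the new contact C9-C7 still to be long.

Where on the path would the saddle point lie? The forecaster thought that the energy released would pull it toward the reactant side. It judged that the stretched geometry should leave the two partial bonds about equally advanced, so that its guess was a central position.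

Now the computed geometry. The reacting atoms form a ring of six atoms in a chair, and the path has a single stage. The bond that is made comes up for inspection at the saddle point, where the optimised structure has C9-C7 at 2.36 Å at the transition state; its end value is C9-C7 at 1.55 Å at the product end of the path. The blind forecast of 2.40 Å for C9-C7 at the transition state was 0.04 Å too long, which counts as a hit.

The bond that is given up starts as O2-C6 at 1.42 Å at the reactant end of the path, and the saddle point shows O2-C6 at 1.83 Å at the transition state. On this distance, the forecast of 2.05 Å for O2-C6 was 0.22 Å too long.

How far have the bonds come? A word on terms: by bond order is meant the Wiberg bond order in the IAO basis, by charge the IAO charge, at B3LYP-D3(BJ)/def2-SVP. In these terms the saddle point has C9-C7 with a bond order of 0.31 at the transition state and O2-C6 with a bond order of 0.47. On that scale, C9-C7 has covered 32% of the way to its product bond order, while O2-C6 has covered 49% of the way to its product bond order. The four bonds of the ring that only change their order stand between their drawn values: C1-O2 with a bond order of 1.27, C6-C5 with a bond order of 1.29 and C9-C1 with a bond order of 1.43. The remaining one is C5-C7 with a bond order of 1.58. Averaged over the pair, the two forming and breaking bonds have made 41% of their change in bond order on average, and the analysis assigns a synchronicity of 0.78 at the transition state. As to the position, the blind forecast that the transition state would be central holds: this is a central transition state.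

How high is the climb, and what lies beyond it? For what comes next, energies are given in electronic energy at ωB97M-V/def2-TZVP//B3LYP-D3(BJ)/def2-SVP in the gas phase, unless something else is named, and a barrier is counted from the reactant at its lowest located minimum. The step ends with a reaction energy of -29.7 kcal/mol in electronic energy between the separate, relaxed molecules of the two sides at ωB97M-V/def2-TZVP//B3LYP-D3(BJ)/def2-SVP in the gas phase. Across the functionals and basis sets, the barrier in electronic energy above the reactant at its lowest located minimum in the gas phase, always with the saddle point and the minima on both sides as optimised at B3LYP-D3(BJ)/def2-SVP, comes to 19.5 kcal/mol at B3LYP-D3(BJ)/def2-SVP, 18.7 kcal/mol at B3LYP-D3(BJ)/def2-TZVP, 23.9 kcal/mol at ωB97X-D/6-311+G(d,p), 24.0 kcal/mol at ωB97X-D/def2-TZVP and 24.4 kcal/mol at ωB97M-V/def2-TZVP. The height: the blind forecast of 22.0 kcal/mol for the barrier in electronic energy above the reactant at its lowest located minimum at ωB97M-V/def2-TZVP//B3LYP-D3(BJ)/def2-SVP in the gas phase was 2.4 kcal/mol too low.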